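Which groups sit on or next to the reacting atoms of the reaction `CC(=O)C[c:3]1[n:6][n:7][n:8](C)[n:4]1>>CC(=O)C[C:3]#[N+:4][N-:8]C.[N:6]#[N:7]`?

As drawn, from left to right, this step is a loss of dinitrogen from a 2-substituted tetrazole to a nitrile imine.

Two ring atoms of the reactant `CC(=O)C[c:3]1[n:6][n:7][n:8](C)[n:4]1` carry a group. N8 bears a methyl group. C3 bears a side chain made of a methylene carbon and a ketone carbonyl, capped by a second methyl group. N4, N6 and N7 carry no substituent.

What is each molecule? The left side holds one molecule, a ring of five atoms, one carbon and four nitrogens, with no formal charge. The right side holds two molecules. One is the nitrile imine `C[N-:8][N+:4]#[C:3]CC(C)=O`, an open chain with a formal positive charge on N4 and a formal negative charge on N8. The other is dinitrogen, `[N:6]#[N:7]`, made of N6 and N7.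

Which bonds are gone? C3-N6 breaks and N8-N7 breaks, and these two ring bonds are what tie the N6 and N7 pair to the rest of the ring.

Which bonds are new? Every pair of atoms bonded on the product side is already bonded in the reactant, and what is new is the drawn order of two bonds. C3-N4 is the triple bond of the nitrile imine, and N7-N6 is the triple bond of dinitrogen.

The level is B3LYP-D3(BJ)/def2-SVP in the gas phase, for geometries and harmonic frequencies too; each reaction energy is the difference between the separate, relaxed molecules of the two sides: what the product side has, less what the reactant side has; throughout this class one molecule becomes two; free energies are for ideal gases at 298.15 K, each species at 1 atm.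

This step has an electronic reaction energy of 27.7 kcal/mol; in free energy it stands at 11.6 kcal/mol: a correction of -16.1 kcal/mol.

The entropy term alone comes to -12.7 kcal/mol: two molecules move and turn freely where one did, and what was vibration is now free motion; the remaining -3.4 kcal/mol of the correction comes from zero-point energy and thermal enthalpy.

Taking every class together, over 8,144 computed steps in which one molecule becomes two, none larger than 24 non-hydrogen atoms, around a median of -15.1 kcal/mol, four in five of the corrections lie from -17.1 kcal/mol to -13.3 kcal/mol; for a step whose class is not counted, that gives: electronic reaction energy less 15.1 kcal/mol, margin 2.0 kcal/mol. That margin comes from the steps counted, most of which lose a small molecule, and does not hold for every class: many steps that split a molecule take off about 18 kcal/mol.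

In this class by itself 274 steps are counted: a median correction of -16.5 kcal/mol, with four in five from -17.2 kcal/mol to -15.7 kcal/mol; the step told here stands inside that range.

For a further step of the class: take 16.5 kcal/mol off its electronic reaction energy to obtain the one in free energy; margin 0.8 kcal/mol, that range's farthest reach from its median; both margins are on the correction between the two kinds of energy, neither on the level's own error.

On this step, by the count of molecules alone, 27.7 kcal/mol less 15.1 kcal/mol gives 12.6 kcal/mol, 1.0 kcal/mol from the computed 11.6 kcal/mol: inside the count's margin of 2.0 kcal/mol.

The class's rule on this step: 27.7 kcal/mol less 16.5 kcal/mol gives 11.2 kcal/mol, 0.4 kcal/mol from the computed 11.6 kcal/mol, inside the class's margin of 0.8 kcal/mol; of the two the class's rule lands nearer.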